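What happens to the bonds when this ring and this alkene react, and how high is the barrier?

Let us take it slowly, starting at the reactant end of the path, where the two partners have their bonds as drawn. Here is the step, with labels on the reacting atoms: `O=c1o[cH:4][cH:5][cH:1][cH:7]1.O=[N+]([O-])/[CH:2]=[CH:8]/C(F)(F)F>>O=C1O[C@@H:4]2[CH:5]=[CH:1][C@H:7]1[C@@H:2]([N+](=O)[O-])[C@@H:8]2C(F)(F)F`. The step drawn here, read from left to right, is a Diels-Alder reaction of a 2-pyrone with an alkene.

Read the left side carefully. The ring partner has six ring atoms: the ring oxygen, the carbonyl carbon, and then C7, C1, C5 and C4 in turn. C7 is bonded to the carbonyl carbon, and C4 is bonded to the ring oxygen. As drawn, C5-C4 and C7-C1 are the double bonds of the ring, and C1-C5 is a single bond. The other partner is an alkene: C2 bears the nitro group, C8 bears the trifluoromethyl group, and C2-C8 is the double bond between them.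

Now compare the right side. Two bonds form, C7-C2 and C4-C8. C2-C8 drops to a single bond. C7-C1 and C5-C4 each drop to a single bond, and C1-C5 rises to a double bond. The carbonyl carbon and the ring oxygen now form a bridge between C7 and C4.

To follow this along the path, we need to fix our terms. Barriers are counted from the complex of the two partners; unless something else is named they are given in electronic energy, in the gas phase, at B3LYP-D3(BJ)/def2-SVP. Also, by bond order is meant the Wiberg bond order in the IAO basis. The path has a single stage.

Keep your eye on the atoms of the two new bonds. Take the pairs C7, C2 and C4, C8 on the climb: 25% into the stretch of the path in which the bonds change, the electronic energy at B3LYP-D3(BJ)/def2-SVP in the gas phase stands at 14.7 kcal/mol above the complex of the two partners; C7-C2 is 2.50 Å long (bond order 0.13), C4-C8 is 2.41 Å long (0.15).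

Where does the transition state lie? The transition state lies at 49% of the stretch of the path in which the bonds change.

How high is the path at that point? The calculation gives a barrier of 19.6 kcal/mol above the complex of the two partners, in electronic energy at B3LYP-D3(BJ)/def2-SVP in the gas phase. Beside it stands a barrier of 23.0 kcal/mol above the complex of the two partners, in electronic energy at ωB97M-V/def2-TZVP//B3LYP-D3(BJ)/def2-SVP in the gas phase.

How far have the two forming bonds come at the transition state? Early or late is judged here by the bond orders: on average the two forming bonds have come 39% of their way at the transition state (early under 40%, late over 60%), which makes it early; the place on the way, in per cent of the stretch, is a second measure.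

Return once more to C7-C2 and C4-C8: 100% into the stretch of the path in which the bonds change, the electronic energy at B3LYP-D3(BJ)/def2-SVP in the gas phase stands at 13.0 kcal/mol below the complex of the two partners; C7-C2 is 1.69 Å long (bond order 0.88), C4-C8 is 1.60 Å long (0.93). The point at 100% of that stretch is not the path's end: its energy stands 8.2 kcal/mol above the minimum at the product end of the path. The step has a -21.2 kcal/mol reaction energy between the minima at the two ends of the path, in electronic energy at B3LYP-D3(BJ)/def2-SVP in the gas phase.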